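`O[C:2]1=[N:5][O:7][C:3](O)([CH3:4])C1`

Question: what does exchanging the amino group on C2 for a hydroxy group do to the barrier of the methyl shift from C3 to C2, and what does each transition state look like?

How high is the barrier for each member, and where on the reacting atoms does the exchange leave a mark?

Start from the structures. The hydroxy member is `O[C:2]1=[N:5][O:7][C:3](O)([CH3:4])C1`, the amino member `N[C:2]1=[N:5][O:7][C:3](O)([CH3:4])C1`. Each is a five-membered ring holding one nitrogen and one oxygen next to each other. C3 carries a hydroxy group and the methyl carbon C4, and it is bonded to the ring oxygen O7. C2 is doubly bonded to N5 and carries the group that varies. In the step, written for the hydroxy member as `O[C:2]1=[N:5][O:7][C:3](O)([CH3:4])C1>>O[C@:2]1([CH3:4])C[C-:3](O)[O+:7]=[N:5]1`, the methyl group leaves C3 and arrives at C2 across the ring. C3-C4 breaks and C4-C2 forms. The drawn product has a negative formal charge on C3 and a positive one on O7. The varied group therefore sits directly on an atom that receives a new bond, and two ring atoms away from the carbon that gives the methyl group up.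

The barrier comes next. For the energies, what follows is electronic energy at ωB97M-V/def2-TZVP on geometries from B3LYP-D3(BJ)/def2-SVP in the gas phase wherever nothing else is named, with each barrier counted from the minimum at the reactant end of the path. In the calculation, from the amino member to the hydroxy member the barrier in electronic energy above the minimum at the reactant end of the path at ωB97M-V/def2-TZVP//B3LYP-D3(BJ)/def2-SVP in the gas phase goes down by 1.6 kcal/mol, from 85.7 kcal/mol to 84.1 kcal/mol.

Now the transition states. On the terms used, by bond order is meant the Wiberg bond order in the IAO basis, by charge the IAO charge, at B3LYP-D3(BJ)/def2-SVP. The group stands on C2. The bond to ask about at the start is C4-C2, then C3-C4, and with them the atoms at the end that the methyl group leaves. How far has each bond come in each member, and what charge sits on C3 and C4? According to the computed bond orders and charges, the two members are about the same in the share of its change in bond order that C4-C2 has made, the share of its change in bond order that C3-C4 has made, the charge on C3 and the charge on C4, all at the transition state. What about C2 itself, the atom that bears the group? Here the charge on C2 at the transition state of the hydroxy member, 0.34 e, is more positive than that at the transition state of the amino member, 0.25 e. Where along the path does the saddle point lie? By the calculation's measure, the transition state is late in both members.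

Where does the step end for each member? Between the two minima, the reaction energy in electronic energy between the minima at the two ends of the path at ωB97M-V/def2-TZVP//B3LYP-D3(BJ)/def2-SVP in the gas phase for the hydroxy member, 43.7 kcal/mol, is lower than that for the amino member, 54.3 kcal/mol.

What do the barriers look like at the level of the geometries themselves? The hydroxy member has a barrier of 80.2 kcal/mol in electronic energy above the minimum at the reactant end of the path at B3LYP-D3(BJ)/def2-SVP in the gas phase for the hydroxy member. The amino member has a barrier of 81.5 kcal/mol in electronic energy above the minimum at the reactant end of the path at B3LYP-D3(BJ)/def2-SVP in the gas phase for the amino member.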